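How does this ethyl group come off selenium, and how does one of its hydrogens end up on oxygen?

Let us start at the reactant end of the path, with `[CH3:4][CH2:5][Se@@:3](=[O:6])c1ccc(Cl)cc1`. As drawn, the selenium atom Se3 carries three partners: the chlorophenyl ring, the oxygen O6 and the ethyl group. The ethyl group is joined to Se3 through its methylene carbon C5, and its methyl carbon C4 bears the hydrogen H4 that we are going to follow. The ring and its chlorine stand alike on both sides of the reaction.

Now write the step out in full, with the labels: `Clc1ccc([Se@@:3]([CH2:5][CH3:4])=[O:6])cc1>>[CH2:4]=[CH2:5].Clc1ccc([Se:3][OH:6])cc1`.

The step drawn here, read from left to right, is a selenoxide syn elimination.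

Read the two sides atom by atom, and take your time over it. On the right, the former H4 stands on O6, so H4-O6 forms. C4 has given up H4, so H4-C4 breaks. C5 has parted from selenium, so C5-Se3 breaks. That makes one bond that forms and two that break. C4 and C5 leave as `[CH2:4]=[CH2:5]`, where C4-C5 rises to a double bond, and selenium stays with the ring and with O6 in `O[Se]c1ccc(Cl)cc1`, where Se3-O6 drops to a single bond.

Those are the structures; now we walk along the path. For all that comes, the level is B3LYP-D3(BJ)/def2-SVP in the gas phase and the energies are given in electronic energy, unless something else is named; a barrier is counted from the minimum at the reactant end of the path. Also, bond orders are Wiberg bond orders in the IAO basis.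

Look at H4, which stands between C4 and O6, and at the bond from C5 to Se3. 26% into the stretch of the path in which the bonds change, the electronic energy at B3LYP-D3(BJ)/def2-SVP in the gas phase stands at 11.7 kcal/mol above the minimum at the reactant end of the path; H4-O6 is 1.74 Å long (bond order 0.11), H4-C4 is 1.13 Å long (0.82), C5-Se3 is 2.35 Å long (0.68).

Where does the transition state lie? The transition state comes at 49% of the stretch of the path in which the bonds change. The saddle point there carries a barrier in electronic energy above the minimum at the reactant end of the path at B3LYP-D3(BJ)/def2-SVP in the gas phase that comes to 18.9 kcal/mol. Beside it stands a barrier in electronic energy above the minimum at the reactant end of the path at ωB97M-V/def2-TZVP//B3LYP-D3(BJ)/def2-SVP in the gas phase that comes to 26.7 kcal/mol.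

How far have H4-O6, H4-C4 and C5-Se3 each come at that saddle point? H4-O6, H4-C4 and C5-Se3 are about equally far along at the transition state.

And how does the transition state rate when we count the bond changes? Judged by how far the bond changes have come at the transition state, 48% on average (under 40% early, over 60% late), the transition state is central; the per cent of the stretch says where it lies on the way, which is another measure.

Do H4-C4 and H4-O6 change together or one after the other? Along the path H4-C4 and H4-O6 change together. The path has a single stage.

Now look again at H4 and O6, and at C5 and Se3. 76% into the stretch of the path in which the bonds change, the electronic energy at B3LYP-D3(BJ)/def2-SVP in the gas phase stands at 6.8 kcal/mol above the minimum at the reactant end of the path; H4-O6 is 1.00 Å long (bond order 0.76), H4-C4 is 1.81 Å long (0.10), C5-Se3 is 2.69 Å long (0.14). At 76% of that stretch the path is not yet at its end: the energy there lies 8.4 kcal/mol above the minimum at the product end of the path. The calculation gives a reaction energy of -1.6 kcal/mol in electronic energy between the minima at the two ends of the path at B3LYP-D3(BJ)/def2-SVP in the gas phase.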